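Which bonds have to be made and broken between the labelled atoms of `C[CH:9]=[N+:2]=[N-:1].COC(=O)[C:8]1=[CH:5]C(=O)C=CC1=O>>COC(=O)[C@@:8]12C(=O)C=CC(=O)[C@@H:5]1[C@H:9](C)[N:2]=[N:1]2`? The step drawn here, read from left to right, is a 1,3-dipolar cycloaddition of a diazo compound to an alkene.

Take the partners in turn. On the left you have diazoethane. Its chain runs from a methyl group through C9, which bears one hydrogen, to N2 and then to the terminal N1. As drawn, N2 carries a formal plus charge and N1 a formal minus charge. Its partner is a benzoquinone: a six-membered ring with two ketone carbonyl groups opposite each other and two carbon-carbon double bonds. Which double bond reacts? The one between C8 and C5. C8 carries a methyl ester group and is bonded to a ring carbonyl carbon. C5 carries one hydrogen and is bonded to the other ring carbonyl carbon. The remaining double bond of the ring stays as drawn.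

What is made? Two new bonds form: C9-C5 and N1-C8. What is broken? As drawn, no bond breaks outright: C9-N2 drops to a single bond, and C5-C8 drops to a single bond. N2 and N1 are joined by a double bond on both sides of the arrow, and their formal charges are gone in the product.

What is new in the product? A five-membered ring of C5, C8, N1, N2 and C9, fused to the six-membered ring along C5-C8. C8 now bears the ester group and N1; C5 bears its hydrogen and C9; C9 bears its methyl group, its hydrogen and N2.

Electronic energies in the gas phase, barriers from the complex of the two partners; both levels on geometries from B3LYP-D3(BJ)/def2-SVP. At M06-2X/def2-TZVP the saddle point lies 0.3 kcal/mol below the separated molecules and above the complex to which they first bind, 7.9 kcal/mol below them: the barriers here count from that complex. 7.6 kcal/mol at M06-2X/def2-TZVP, 6.4 kcal/mol at ωB97M-V/def2-TZVP: this step's barrier moves by -1.2 kcal/mol between the two. Over 674 steps of the class, computed alike, that change has a median of -1.4 kcal/mol; its middle eight tenths run from -1.8 kcal/mol to -0.9 kcal/mol: this step lies inside that span. A next step of this class computed alike: its barrier at M06-2X/def2-TZVP plus the class's median, give or take 0.5 kcal/mol, is what to expect at ωB97M-V/def2-TZVP: it held in eight of ten or more of these steps. This step's own sum, 6.2 kcal/mol, misses its barrier at ωB97M-V/def2-TZVP by 0.2 kcal/mol: within the allowance; without the median added the miss is 1.2 kcal/mol; this step is itself among the 674 steps counted.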